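Let us put the step on the board: `c1c(cc(c(c1Cl)/C=C/[C@H]1OC(=O)C[C@@H]([CH2:8]1)O)Cl)OCc1ccc(F)cc1.C1(c2ccccc2C([N:7]1[O:1])=O)=O>>[C@H]1(/C=C/c2c(cc(cc2Cl)OCc2ccc(F)cc2)Cl)OC(=O)C[C@@H]([CH:8]1)O.O=C1[N:7](C(c2c1cccc2)=O)[OH:1]`. The forecaster's first thought on seeing these structures was that O1 of the phthalimide oxyl should pull H8 from the ring methylene C8 and leave a secondary carbon radical.

In kind, the step is a hydrogen atom transfer to the phthalimide N-oxyl radical.

The forecaster was given the structures, the changing bonds, the method and what was asked, but no number. The forecaster reasoned that the new radical would be neither allylic nor alpha to an oxygen. It expected only ordinary secondary alkyl stabilisation for that centre. The forecaster argued that both neighbouring carbons of C8 carried oxygen. It thought the acyloxy substituent in particular would draw electron density out of the C8-H8 bond. The forecaster judged the abstractor to be electrophilic, so this beta polar effect should slow the transfer. The forecaster also thought the oxygen-hydrogen bond made in the product weaker than a secondary carbon-hydrogen bond, so the step should be endothermic. From an uphill step and a polar mismatch the forecaster inferred its figure for the barrier. The forecaster concluded that such a step should have a late transition state, with H8 closer to O1 than to C8. From that picture it guessed a length for each of the two bonds.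

Let us read the board ourselves for a moment. The substrate is a six-membered lactone with a hydroxyl group on the ring and a dichlorinated aryl ring on its alkene arm. The phthalimide oxyl has its radical on O1. C8-H8 breaks and H8-O1 forms.

Now we need energies, and counting starts at the complex of both partners, in gas-phase electronic energy. The energies and structures rest on OrbMol v2, a neural network potential. The potential was fitted to ωB97M-V/def2-TZVPD. A small network trained on related steps at the potential's target DFT level corrected each electronic energy.

The two sides of the board come with an energy of reaction of 22.0 kcal/mol, from the first minimum to the last, the products staying together as one complex. And how high is the saddle point? The computation yields a 32.1 kcal/mol barrier. The blind forecast of 20.0 kcal/mol for the barrier lies 12.1 kcal/mol under the calculated value. A single arrangement and conformer of the partners was followed, and a lower one is not ruled out.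

Now the geometry, one bond at a time. On the oxyl side we write down an N7-O1 distance of 1.25 Å at the reactant end, an N7-O1 distance of 1.33 Å in the transition structure and an N7-O1 distance of 1.37 Å at the product end.

We turn to C8-H8. The optimised reactant has C8-H8 of length 1.09 Å in the path's first minimum, and the saddle point has C8-H8 at 1.37 Å at the saddle point. The forecast of 1.34 Å for C8-H8 is 0.03 Å shorter than the calculated value.

That leaves H8-O1. The optimised product has H8-O1 of length 0.97 Å at the path's end, and the saddle point has H8-O1 at 1.18 Å at the saddle. The guess of 1.19 Å for H8-O1 is 0.01 Å longer than the calculated value. Zero-point energy is missing from the electronic energies, while a hydrogen moves in this step.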